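The bonds to be made and broken are named by the labels of `C[C:2]([CH3:5])=[CH:8][CH-:6][N+:10]#[C:7]c1ccc(C#N)cc1>>C[C:2](=[CH2:5])/[CH:8]=[CH:6]\[N:10]=[CH:7]\c1ccc(C#N)cc1`: H5-C7 forms and H5-C5 breaks. The step drawn here, read from left to right, is a [1,6] shift of hydrogen from a methyl group, cis to the dipole on the far carbon of the vinyl group, to the nitrile carbon of a C-vinyl nitrile ylide, giving a 2-azatriene. The reactant is a neutral molecule that carries two formal charges, a negative one on C6 and a positive one on N10. C6 bears one hydrogen and is bonded to C8 and N10. N10 is triply bonded to C7, and C7 has no hydrogen: its only other substituent is an aryl ring with a cyano group in the para position. C8 bears one hydrogen and is doubly bonded to C2. C2 carries two methyl groups, and the one built on C5 holds H5 among its three hydrogens. The chain C5, C2, C8, C6, N10, C7 counts six atoms and links the two carbons that share H5 in this step. In the product, H5 has passed from C5 to C7, so C7 bears the former H5, the aryl ring and N10, and the link between N10 and C7 is drawn as a double bond. C5 is left as a methylene end with two hydrogens. C5-C2 rises to a double bond, C2-C8 drops to a single bond, and C8-C6 rises to a double bond. The product carries no formal charges. As drawn, C2 and N10 stand cis across the double bond C8-C6, and across the double bond at N10 the aryl ring stands trans to C6, with H5 cis to it. Electronic energies in the gas phase are used throughout; a reaction energy is the difference between the reactant and the product, each at its lowest located minimum; both levels are run on one set of geometries, from B3LYP-D3(BJ)/def2-SVP. The reaction energy of this step is -25.1 kcal/mol at B3LYP-D3(BJ)/def2-SVP, -28.0 kcal/mol at ωB97M-V/def2-TZVP; the shift is -2.9 kcal/mol. Within the class, over 166 counted steps, the median shift is -4.0 kcal/mol, with eight of ten between -5.5 kcal/mol and -2.6 kcal/mol; this step, one of those counted, lies inside that span. For a further step of this class, the class's rule gives that step's reaction energy at ωB97M-V/def2-TZVP as the one at B3LYP-D3(BJ)/def2-SVP less 4.0 kcal/mol; 1.5 kcal/mol is the margin (how far that span reaches from its median); such a margin covers the move from one level to the other and says nothing of the error left at the second. Applied to this step, the rule turns -25.1 kcal/mol into -29.1 kcal/mol (less 4.0 kcal/mol), where ωB97M-V/def2-TZVP gives -28.0 kcal/mol; the difference, 1.1 kcal/mol, is inside the margin; taken over unchanged, the value at B3LYP-D3(BJ)/def2-SVP would lie 2.9 kcal/mol from the one at ωB97M-V/def2-TZVP.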